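`N#C[C:9]#[N+:5][O-:6].CO/[CH:3]=[CH:4]/C=O`

Two bonds have to be made in this step, C9-C4 and O6-C3, and no pair of atoms bonded in the reactants comes apart. C4-C3 drops to a single bond, and C9-N5, drawn as a triple bond in the reactant, stands as a double bond in the product. N5-O6 is drawn as a single bond on both sides. The drawings fix which atoms are joined and which formal charges they carry, and they show nothing of energy.

One reactant is `N#C[C:9]#[N+:5][O-:6]`, a nitrile oxide whose carbon, C9, carries a cyano group, with a formal positive charge on N5 and a formal negative charge on O6. The other is `CO/[CH:3]=[CH:4]/C=O`, an enal of (E) geometry. C3 and C4 are the two carbons of its double bond: C4 carries the formyl group and one hydrogen, and C3, the beta carbon, carries the methoxy group and one hydrogen. At the transition state the reacting atoms C9, N5, O6, C3 and C4 form a ring of five atoms, and the formyl group's carbonyl lies s-cis to the reacting double bond, C4-C3.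

The product, `CO[C@@H:3]1[O:6][N:5]=[C:9](C#N)[C@H:4]1C=O`, is an isoxazoline, a ring of five atoms that runs O6, N5, C9, C4, C3 and back to O6. The cyano group stays on C9, now the ring carbon double-bonded to N5. The formyl group stays on C4, which lies between C9 and C3. The methoxy group stays on C3, which carries two oxygens, O6 in the ring and the methoxy oxygen. C3 and C4 are drawn as stereocentres, each with one hydrogen, and the product carries no formal charges.

This reaction's class has a card, which rests on 40 reactions of our own computing; each is, as drawn, a 1,3-dipolar cycloaddition of a nitrile oxide to an alkene, and has a path that joins its two ends; all of them pair a nitrile oxide with an (E)-1,2-disubstituted alkene, come from parent structures in which the group on the nitrile oxide's carbon and the (E) group on the beta carbon of the enal are varied, and have 9 to 11 non-hydrogen atoms in all. Energies are electronic energies at ωB97M-V/def2-TZVP//B3LYP-D3(BJ)/def2-SVP in the gas phase; a barrier counts from the separated molecules. From 8.7 kcal/mol to 16.8 kcal/mol run the middle eight tenths of the card's barriers; the median of all is 11.9 kcal/mol. The card's test on itself: each member is left out in turn and given the median of the others; the mean absolute error is 2.6 kcal/mol, and 45% of the estimates lie within two kcal/mol. This reaction's own estimate, made without it, is 11.8 kcal/mol. Calculated, the barrier is 13.4 kcal/mol. That lies inside the span of the card's middle eight tenths. The estimate came out 1.6 kcal/mol too low, a miss smaller than the card's mean error of 2.6 kcal/mol. At the saddle point, for C9-C4 the card's middle eight tenths run from 2.07 Å to 2.26 Å, the card's estimate is 2.17 Å, the calculated length 2.23 Å; for O6-C3 the card's middle eight tenths run from 2.21 Å to 2.47 Å, the card's estimate is 2.35 Å, the calculated length 2.42 Å. By how far its bonds have changed, this is an early transition state.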